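A student asks: how high is the barrier for this step on nickel? Before any energy, look at the drawing, for it holds the setting of the answer. `[Ni:2]([CH2:3][CH2:4]c1cc2c(S(=O)(N=C(NC3(CC3)c3ccc(OC)cc3)N2)=O)s1)([Br:5])<-[C:1]1N(c2c(cc(C)cc2C)C)CCN1c1c(C)cc(cc1C)C>>[NiH:2]<-1(<-[C:1]2N(c3c(C)cc(C)cc3C)CCN2c2c(C)cc(C)cc2C)(<-[CH:4](=[CH2:3]1)c1cc2NC(NC3(CC3)c3ccc(cc3)OC)=NS(=O)(c2s1)=O)[Br:5]`. What happens here is the loss of a beta hydrogen from a nickel alkyl to the metal. What sits on the metal? At the start Ni2 holds a dimesityl imidazolidinylidene carbene and bromide. Besides those two, Ni2 holds the alkyl carbon C3, a methylene bonded to C4, and C4 carries H4 and a thiophene ring. That thiophene is fused to a six-membered ring with a sulfonyl sulfur and two ring nitrogens, and the ring carbon between those nitrogens bears an amino group tied to a cyclopropane ring, which also carries a methoxyphenyl group. Behind both geometries and energies stands a neural network potential, OrbMol v2. Which atoms move? In the drawing Ni2-H4 forms while C4-H4 breaks; C4 joins Ni2 as part of the bound alkene. The drawing leaves some matters open. Does H4 touch the metal before the step begins? At the start H4 and C4 are held by Ni2 in an agostic contact, which the drawing does not show. Which atoms sit opposite each other on Ni2? On Ni2, C3 lies opposite C1 at the start and the former H4 opposite Br5 at the end; rearranged forms were not examined. What spin state does the complex hold? The complex was taken as a singlet throughout. Now follow the shape, starting with the travelling hydrogen. Ni2-H4 is 1.63 Å in the reactant form, 1.44 Å in the transition structure and 1.44 Å in the product form. C4-H4 is 1.21 Å in the reactant form. No length is given for C4-H4 at the saddle, where the method is less certain. Next comes the frame around H4. In the reactant form Ni2-C4 comes to 2.11 Å. Ni2-C3 moves from 1.88 Å in the reactant form to 2.00 Å at the saddle point. C3-C4 is 1.48 Å in the reactant form, 1.40 Å at the saddle and 1.36 Å in the product form. Ni2-Br5 is 2.30 Å in the reactant form, 2.37 Å at the transition state and 2.40 Å in the product form, and in the reactant form Ni2-C1 is 1.95 Å, at the transition state 1.90 Å, in the product form 1.86 Å. That brings us back to the student's question. OrbMol v2 aims to copy ωB97M-V/def2-TZVPD, and a small network trained at that level on like steps corrected the electronic energies. The electronic energies hold no zero-point energy, and a hydrogen moves in this step. Gas-phase electronic energy is meant, counted from the starting minimum, if nothing else is said. On its way from start to end, the path crosses a saddle point 3.5 kcal/mol above the start in electronic energy and carries an activation barrier of 3.4 kcal/mol in free energy (298 K, one atmosphere, low modes treated after Grimme). One initial conformer lies behind the barrier. The end lies at 0.4 kcal/mol in electronic energy against the start, which counts as level. The correction enters the electronic energy only, and the thermal terms are the potential's own. The free energy of the step at 298 K comes to 0.6 kcal/mol. The remaining steps of the cycle were not calculated.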